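Two bonds have to be made in `CO[c:1]1o[cH:9][cH:4][cH:2]1.COC(=O)C[CH:6]=[O:3]>>COC(=O)C[C@@H:6]1[C@@:1]2(OC)O[C@H:9]([CH:4]=[CH:2]2)[O:3]1`: C1-C6 and C9-O3. No bond is drawn as breaking outright, yet others change their drawn order. C6-O3 drops to a single bond. C1-C2 and C4-C9 each drop to a single bond, and C2-C4 rises to a double bond. As drawn, from left to right, this step is a hetero-Diels-Alder reaction of a diene with a heterodienophile.

The drawing gives the rest. The partner `CO[c:1]1[cH:2][cH:4][cH:9]o1` is a five-membered ring with one oxygen; C1, which carries the methoxy group, and C9 are the two ring carbons bonded to that oxygen. The partner `COC(=O)C[CH:6]=[O:3]` holds the aldehyde carbon C6 with its oxygen O3, and a methylene group links C6 to the ester group. In `COC(=O)C[C@H:6]1[O:3][C@H:9]2[CH:4]=[CH:2][C@:1]1(OC)O2`, C1 and C9 have become the bridgeheads of a bicycle whose three links are the original ring oxygen, the pair C2 and C4, and the new pair C6 and O3.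

At the saddle point between the two sides, the reacting atoms form a ring of six atoms, and its shape is endo. That saddle point and the minima on both sides were optimised at B3LYP-D3(BJ)/def2-SVP; every other level named below is a single point on those geometries.

What remains open is a matter of energy. How high does the saddle point stand above the separated molecules, what separates the two sides, and how far do these numbers differ from level to level?

Energies are given in electronic energy at B3LYP-D3(BJ)/def2-SVP in the gas phase and a barrier is counted from the separated molecules, unless something else is named. The calculation assigns the step a barrier that comes to 17.7 kcal/mol above the separated molecules, in electronic energy at B3LYP-D3(BJ)/def2-SVP in the gas phase. Next comes a reaction energy that comes to 0.2 kcal/mol between the separate, relaxed molecules of the two sides, in electronic energy at B3LYP-D3(BJ)/def2-SVP in the gas phase.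

The first single point uses PBE0-D3(BJ)/def2-SVP. Here the step carries a barrier that comes to 15.1 kcal/mol above the separated molecules, in electronic energy at PBE0-D3(BJ)/def2-SVP//B3LYP-D3(BJ)/def2-SVP in the gas phase. From B3LYP-D3(BJ)/def2-SVP to PBE0-D3(BJ)/def2-SVP//B3LYP-D3(BJ)/def2-SVP the barrier, counted from the separated molecules, falls by 2.6 kcal/mol; both barriers are in electronic energy in the gas phase. Its companion figure for the two sides is a reaction energy that comes to -6.5 kcal/mol between the separate, relaxed molecules of the two sides, in electronic energy at PBE0-D3(BJ)/def2-SVP//B3LYP-D3(BJ)/def2-SVP in the gas phase.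

The second single point uses ωB97X-D/def2-SVP. Computed this way, the step shows a barrier that comes to 20.1 kcal/mol above the separated molecules, in electronic energy at ωB97X-D/def2-SVP//B3LYP-D3(BJ)/def2-SVP in the gas phase. The companion figure is a reaction energy that comes to -3.3 kcal/mol between the separate, relaxed molecules of the two sides, in electronic energy at ωB97X-D/def2-SVP//B3LYP-D3(BJ)/def2-SVP in the gas phase. From B3LYP-D3(BJ)/def2-SVP to ωB97X-D/def2-SVP//B3LYP-D3(BJ)/def2-SVP the barrier, counted from the separated molecules, rises by 2.4 kcal/mol; both barriers are in electronic energy in the gas phase.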